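Two bonds form in `C[c:7]1[n:4][cH:3][cH:8][n:6][n:2]1.CC(=O)O[CH:1]=[CH2:9]>>CC(=O)O[C@@H:1]1[C@:7]2(C)[N:4]=[CH:3][C@@H:8]([N:6]=[N:2]2)[CH2:9]1`: C7-C1 and C8-C9. Nothing breaks outright, and every other change is one of bond order. C7-N2, C7-N4, N6-C8, C3-C8 and C1-C9 each drop to a single bond, while N2-N6 and N4-C3 each rise to a double bond. In the ring of the starting azine, C7 carries the methyl group and lies between N2 and N4, and C8 carries a hydrogen and lies between C3 and N6. In the alkene, C1 carries the acetoxy oxygen and C9 is the methylene end. C7 is joined to C1 and C8 to C9, so the drawn product has C7 and C8 as bridgeheads, linked by the three two-atom bridges N2-N6, N4-C3 and C1-C9.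

As drawn, from left to right, this step is a Diels-Alder reaction of an azine with an alkene.

How high does the saddle point of this step stand, and how far does that number differ from level to level? What does the reaction energy come to at each of those levels? The saddle point and the minima on both sides were optimised at B3LYP-D3(BJ)/def2-SVP, and every further level is a single point on those geometries. The level is B3LYP-D3(BJ)/def2-SVP in the gas phase and the energies are given in electronic energy, unless something else is named; a barrier is counted from the separated molecules.

The level of the optimisation itself yields a barrier in electronic energy above the separated molecules at B3LYP-D3(BJ)/def2-SVP in the gas phase that comes to 19.0 kcal/mol. The single points open with a barrier in electronic energy above the separated molecules at B3LYP/def2-SVP//B3LYP-D3(BJ)/def2-SVP in the gas phase that comes to 30.1 kcal/mol. With another basis set comes a barrier in electronic energy above the separated molecules at B3LYP/6-31G(d)//B3LYP-D3(BJ)/def2-SVP in the gas phase that comes to 29.9 kcal/mol. That basis set, under another functional, brings a barrier in electronic energy above the separated molecules at M06-2X/6-31G(d)//B3LYP-D3(BJ)/def2-SVP in the gas phase that comes to 18.9 kcal/mol. Next in the series stands a barrier in electronic energy above the separated molecules at PBE0-D3(BJ)/def2-TZVP//B3LYP-D3(BJ)/def2-SVP in the gas phase that comes to 20.0 kcal/mol. The series closes with a barrier in electronic energy above the separated molecules at ωB97X-D/def2-TZVP//B3LYP-D3(BJ)/def2-SVP in the gas phase that comes to 26.8 kcal/mol.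

Now the reaction energies, level by level in the same sequence. The optimisation level has a -13.3 kcal/mol reaction energy in electronic energy between the separate, relaxed molecules of the two sides at B3LYP-D3(BJ)/def2-SVP in the gas phase. The single points open here with a -4.0 kcal/mol reaction energy in electronic energy between the separate, relaxed molecules of the two sides at B3LYP/def2-SVP//B3LYP-D3(BJ)/def2-SVP in the gas phase. Beside it the calculation places a -5.5 kcal/mol reaction energy in electronic energy between the separate, relaxed molecules of the two sides at B3LYP/6-31G(d)//B3LYP-D3(BJ)/def2-SVP in the gas phase. The next single point yields a -20.0 kcal/mol reaction energy in electronic energy between the separate, relaxed molecules of the two sides at M06-2X/6-31G(d)//B3LYP-D3(BJ)/def2-SVP in the gas phase. Then comes a -18.3 kcal/mol reaction energy in electronic energy between the separate, relaxed molecules of the two sides at PBE0-D3(BJ)/def2-TZVP//B3LYP-D3(BJ)/def2-SVP in the gas phase. The last of the series has a -14.0 kcal/mol reaction energy in electronic energy between the separate, relaxed molecules of the two sides at ωB97X-D/def2-TZVP//B3LYP-D3(BJ)/def2-SVP in the gas phase.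

The barriers can now be taken one single point at a time, in the same sequence. Opening the series, set against B3LYP-D3(BJ)/def2-SVP, B3LYP/def2-SVP//B3LYP-D3(BJ)/def2-SVP raises the barrier, counted from the separated molecules, by 11.0 kcal/mol, both in electronic energy in the gas phase. At the next level, set against B3LYP-D3(BJ)/def2-SVP, B3LYP/6-31G(d)//B3LYP-D3(BJ)/def2-SVP raises the barrier, counted from the separated molecules, by 10.9 kcal/mol, both in electronic energy in the gas phase. For the single point after that, set against B3LYP-D3(BJ)/def2-SVP, M06-2X/6-31G(d)//B3LYP-D3(BJ)/def2-SVP moves the barrier, counted from the separated molecules, by 0.1 kcal/mol, which counts as about the same, both in electronic energy in the gas phase. In the following case, set against B3LYP-D3(BJ)/def2-SVP, PBE0-D3(BJ)/def2-TZVP//B3LYP-D3(BJ)/def2-SVP moves the barrier, counted from the separated molecules, by 1.0 kcal/mol, which counts as about the same, both in electronic energy in the gas phase. Closing the series, set against B3LYP-D3(BJ)/def2-SVP, ωB97X-D/def2-TZVP//B3LYP-D3(BJ)/def2-SVP raises the barrier, counted from the separated molecules, by 7.8 kcal/mol, both in electronic energy in the gas phase.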